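`C[C:4](C)=[S+:2][O-:8].CC(C)(C)C[C:6]#[CH:5]>>CC(C)(C)C[C:6]1=[CH:5][O:8][S:2][C:4]1(C)C`

`C[C:4](C)=[S+:2][O-:8].CC(=O)N(C)C[C:6]#[CH:5]>>CC(=O)N(C)C[C:6]1=[CH:5][O:8][S:2][C:4]1(C)C`

As drawn, from left to right, either reaction is a 1,3-dipolar cycloaddition of a sulfine (a thiocarbonyl oxide) to an alkyne.

The single change between the two structures lies in the alkyne: the tert-butyl member has a tert-butyl group at the position where the acetyl(methyl)amino member has an acetyl(methyl)amino group. The other molecule, the sulfine, is identical in both reactions: C4 carries two methyl groups and a double bond to S2, and S2, with a formal positive charge, is singly bonded to O8, with a formal negative charge. Each alkyne is terminal, with C5 bearing the one hydrogen and C6 bearing a methylene carbon. The changed group stands on that methylene carbon: one atom separates it from C6, and it is bonded to no reacting atom. Its point of attachment is a quaternary carbon with three methyl groups in the tert-butyl member and a nitrogen with one methyl and one acetyl group in the acetyl(methyl)amino member. In both reactions two bonds form, C4-C6 and O8-C5; C4-S2 drops to a single bond and C6-C5 drops to a double bond. Each product is an uncharged five-membered ring running C4, S2, O8, C5, C6, with the methylene carbon and its group still on C6.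

The two barriers have the same kind of zero: the separated molecules; no lower barrier is named where the two lie within 1.0 kcal/mol; the barriers are given in electronic energy, all of them at B3LYP-D3(BJ)/def2-SVP; both media use one set of geometries, optimised in the gas phase.

In the gas phase, the tert-butyl member has a barrier of 15.9 kcal/mol and the acetyl(methyl)amino member one of 12.1 kcal/mol: the acetyl(methyl)amino member has the lower barrier, by 3.8 kcal/mol.

For the tert-butyl member the barrier in a conductor-like polarizable continuum model of acetonitrile is 19.1 kcal/mol, for the acetyl(methyl)amino member it is 16.9 kcal/mol; the gap is 2.2 kcal/mol, and the lower barrier is the acetyl(methyl)amino member's.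

Between the gas phase and the conductor-like model of acetonitrile the two barriers move by +3.2 kcal/mol (the tert-butyl member) and +4.8 kcal/mol (the acetyl(methyl)amino member); taken as the acetyl(methyl)amino member's barrier less the tert-butyl member's, the gap is -3.8 kcal/mol in the gas phase and -2.2 kcal/mol in the conductor-like model of acetonitrile, a move of 1.6 kcal/mol.

Over 562 counted pairs, made of 457 reactions of this class, the sizes of the moves have these medians: 3.0 kcal/mol for a barrier, 0.4 kcal/mol for a gap; for eight of ten gaps the move is 1.0 kcal/mol or less; of the 276 pairs whose gap is called in the gas phase, the order in the conductor-like model of acetonitrile is the same in 221, the reverse in 1 and too close to call in 54; the count takes in this pair too.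

When a further pair of the class is taken up, the gap in the conductor-like model of acetonitrile is usually found within 1.0 kcal/mol of the gap in the gas phase; the barriers themselves move at least twice as far: 3.0 kcal/mol in the median against 0.4 kcal/mol; these numbers leave aside how near the continuum model comes to the truth.

Here the gap moves by 1.6 kcal/mol, which is beyond the allowance of 1.0 kcal/mol; and the order stands: the lower barrier is the acetyl(methyl)amino member's in the gas phase and in the conductor-like model of acetonitrile.

How often such an estimate holds was counted on some computed cases of the class; for further cases it may hold less often.

Oxidised sulfur needs a larger basis than def2-SVP. On the same geometries the more reliable ωB97M-V/def2-TZVP gives gas-phase barriers of 25.8 kcal/mol for the tert-butyl member and 23.4 kcal/mol for the acetyl(methyl)amino member. In acetonitrile, by the same solvent shifts as above, they become 29.0 kcal/mol for the tert-butyl member and 28.2 kcal/mol for the acetyl(methyl)amino member, so there the two barriers are too close to rank.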